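The forecaster thought at once of a cycloaddition between a four-carbon chain with a methoxy group at one end and an alkene that carries a cyano group and a chlorine. I go through the structures myself before I follow that reasoning.

I start with names. Partner A is `[CH2:3]=[CH:4]/[CH:7]=[CH:8]/OC`, which bears C3, C4, C7 and C8, and partner B is `N#C/[CH:9]=[CH:5]/Cl`, which bears C5 and C9. The methoxy group sits on C8. The cyano group sits on C9 and the chlorine on C5. C3 is the methylene end of the chain.

Which bonds must change? C3-C9 forms. C8-C5 forms. That closes a ring, and the drawn product is a cyclohexene. In it C4-C7 rises to a double bond. C3-C4 drops to a single bond. C7-C8 drops to a single bond. C9-C5 drops to a single bond. The whole step reads `CO/[CH:8]=[CH:7]/[CH:4]=[CH2:3].N#C/[CH:9]=[CH:5]/Cl>>CO[C@@H:8]1[CH:7]=[CH:4][CH2:3][C@@H:9](C#N)[C@@H:5]1Cl`. The reacting atoms form a ring of six atoms at the saddle point, and the arrangement is exo.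

Now the forecaster's reasoning, kept short. The forecaster reasoned that the methoxy group would push the chain's electrons up in energy and that the cyano group would pull the alkene's down. It reasoned that such a pairing should give a barrier of middling height for a gas-phase addition with no catalyst. The forecaster expected zero-point energy to add something to that barrier. On the bonds, the forecaster pictured an uneven closure. It expected C3-C9 to run ahead, since the forecaster thought C3 the most nucleophilic end of the chain and mistook C9 for its natural partner, though the cyano group makes C5 the electrophilic end of the alkene. It expected C8-C5 to trail and to stay clearly longer, since to the forecaster both of these carbons bear a heteroatom and should meet with more difficulty. With one bond short, one still long and the chain still close to flat, the forecaster judged that the saddle point would come early.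

That is the forecast. I turn to the calculation and begin with geometry. I ask how close the methylene end has come to the cyano-bearing carbon. The optimised saddle point has a C3-C9 distance of 2.22 Å at the transition state. The forecast of 2.32 Å for C3-C9 is 0.10 Å longer than the calculated value and counts as a hit.

Next, the end that carries the methoxy group. Here the structure shows a C8-C5 distance of 2.19 Å. For this contact, the forecast of 2.78 Å for C8-C5 is 0.59 Å longer than the calculated value.

I set the two lengths side by side: C3-C9 at the transition state, 2.22 Å, and C8-C5, 2.19 Å, are about the same. The guess that C8-C5 would stay clearly longer does not hold: the closure is more even than forecast. The motion across the saddle point is a single imaginary frequency of 523i cm-1. How is that motion shared? Of the stretching of the two forming bonds in the imaginary mode, C3-C9 makes up 52%.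

Lengths are one measure. Bond orders are another, and I need a convention for them: bond orders are Wiberg bond orders in the IAO basis and charges are IAO charges, at B3LYP-D3(BJ)/def2-SVP. With that fixed, the bond order of C3-C9 at the transition state, 0.38, and that of C8-C5, 0.36, are about the same. The calculation also assigns a synchronicity of 0.98 at the transition state. Inside the chain I find a C4-C7 bond order of 1.42 at the transition state and a C3-C4 bond order of 1.47.

How far along is the whole event? On average the two forming bonds stand at 38% of their change in bond order. On the position of the saddle point, the blind forecast that the transition state would be early holds: this is an early transition state.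

Now the orbitals, before any height. The gap from the HOMO of partner A to the LUMO of partner B at B3LYP-D3(BJ)/def2-SVP, 3.8 eV, is smaller than the gap from the HOMO of partner B to the LUMO of partner A at B3LYP-D3(BJ)/def2-SVP, 7.3 eV.

Energies come last, and they need a convention too. From here on, energies are given in electronic energy with zero-point energy at ωB97M-V/def2-TZVP//B3LYP-D3(BJ)/def2-SVP in the gas phase, unless something else is named, and a barrier is counted from the separated molecules. I look at what it costs to bend each molecule. The electronic distortion energy of partner B at B3LYP-D3(BJ)/def2-SVP in the gas phase, 14.4 kcal/mol, is smaller than that of partner A, 21.2 kcal/mol. Against these costs stands an electronic interaction energy of -21.0 kcal/mol between the two distorted partners at the transition state at B3LYP-D3(BJ)/def2-SVP in the gas phase. At the geometry level this goes with a barrier in electronic energy above the separated molecules at B3LYP-D3(BJ)/def2-SVP in the gas phase that comes to 14.5 kcal/mol.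

Where does the step end? The computed products lie at a -38.2 kcal/mol reaction energy in electronic energy with zero-point energy between the separate, relaxed molecules of the two sides at ωB97M-V/def2-TZVP//B3LYP-D3(BJ)/def2-SVP in the gas phase.

And the height that was asked for. The climb comes out as a barrier in electronic energy with zero-point energy above the separated molecules at ωB97M-V/def2-TZVP//B3LYP-D3(BJ)/def2-SVP in the gas phase that comes to 22.5 kcal/mol. The blind forecast of 17.0 kcal/mol for the barrier in electronic energy with zero-point energy above the separated molecules at ωB97M-V/def2-TZVP//B3LYP-D3(BJ)/def2-SVP in the gas phase lies 5.5 kcal/mol under the calculated value.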